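`CO[C:6](=[CH2:8])[O:5][CH2:4][C:1](c1ccco1)=[CH2:7]`

How much does it matter for this rearrangement whether C1 carries a 2-furyl group or a dimethylcarbamoyl group?

Let us begin with what the drawings show. The 2-furyl member runs as `CO[C:6](=[CH2:8])[O:5][CH2:4][C:1](c1ccco1)=[CH2:7]>>CO[C:6]([CH2:8][CH2:7][C:1](c1ccco1)=[CH2:4])=[O:5]`, and the dimethylcarbamoyl member runs as `CO[C:6](=[CH2:8])[O:5][CH2:4][C:1](C(=O)N(C)C)=[CH2:7]>>CO[C:6]([CH2:8][CH2:7][C:1](C(=O)N(C)C)=[CH2:4])=[O:5]`. In both, C6 carries a methoxy group, the methylene end C8 and O5. From O5 the chain goes on to C4, then to C1, and C1 also holds the methylene end C7. The new bond C8-C7 forms and O5-C4 breaks. The one change sits on C1, which is an end of neither bond and is bonded to both C7 and C4.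

From the structures one would expect the two oxygens on C6 to push electron density onto C8. The forecaster pictured C8 attacking C7. The forecaster reasoned that the dimethylcarbamoyl carbonyl would withdraw density from C7 and make it a better match for C8. It reasoned that the 2-furyl ring would feed density toward C7 and work against that attack. The forecaster expected the dimethylcarbamoyl member to have the lower barrier, and it guessed a size for the gap.

Barriers are counted from the reactant at its lowest located minimum; unless something else is named they are given in electronic energy, in the gas phase, at ωB97M-V/def2-TZVP//B3LYP-D3(BJ)/def2-SVP. On the direction, the blind forecast that the dimethylcarbamoyl member would have the lower barrier holds: the barrier in electronic energy above the reactant at its lowest located minimum at ωB97M-V/def2-TZVP//B3LYP-D3(BJ)/def2-SVP in the gas phase for the 2-furyl member, 26.5 kcal/mol, is higher than that for the dimethylcarbamoyl member, 24.3 kcal/mol. The blind forecast of 2.0 kcal/mol for the gap by which the dimethylcarbamoyl member would lie below the other, both barriers taken in electronic energy above the reactant at its lowest located minimum at ωB97M-V/def2-TZVP//B3LYP-D3(BJ)/def2-SVP in the gas phase, came out 0.2 kcal/mol too small, which counts as a hit. Setting one member beside the other, the barrier in electronic energy above the reactant at its lowest located minimum at ωB97M-V/def2-TZVP//B3LYP-D3(BJ)/def2-SVP in the gas phase of the 2-furyl member lies 2.2 kcal/mol above that of the dimethylcarbamoyl member.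

Now let us look at the transition states, where the reacting atoms form a ring of six atoms, a boat in each member. By bond order is meant the Wiberg bond order in the IAO basis, by charge the IAO charge, at B3LYP-D3(BJ)/def2-SVP. The transition state is early in both members.

Start with C8-C7, the new bond at C7, the atom bonded to C1. The two members are about the same in the mean share of their change in bond order that the two forming and breaking bonds have made, the charge on C8 and the charge on C7, all at the transition state.

The other bond is O5-C4, which breaks. At its oxygen end, the charge on O5 at the transition state of the dimethylcarbamoyl member, -0.40 e, is more positive than that at the transition state of the 2-furyl member, -0.43 e. Its carbon end, C4, bears a charge of -0.07 e on C4 at the transition state of the dimethylcarbamoyl member and a charge of -0.09 e on C4 at the transition state of the 2-furyl member.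

And how evenly do the two bonds change? For one member the calculation is plain: at the transition state of the dimethylcarbamoyl member, C8-C7 and O5-C4 are about equally far along. Across the pair, the synchronicity at the transition state of the dimethylcarbamoyl member, 0.97, is larger than that at the transition state of the 2-furyl member, 0.83.

The step ends at `C=C(CCC(=O)OC)c1ccco1` for the 2-furyl member and at `C=C(CCC(=O)OC)C(=O)N(C)C` for the dimethylcarbamoyl member. Between these two endpoints, the reaction energy in electronic energy between the separate, relaxed molecules of the two sides at ωB97M-V/def2-TZVP//B3LYP-D3(BJ)/def2-SVP in the gas phase for the dimethylcarbamoyl member, -39.1 kcal/mol, is lower than that for the 2-furyl member, -37.3 kcal/mol.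

To close, the barrier in electronic energy above the reactant at its lowest located minimum at B3LYP-D3(BJ)/def2-SVP in the gas phase for the 2-furyl member, 21.4 kcal/mol, is higher than that for the dimethylcarbamoyl member, 18.5 kcal/mol.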